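`CC[C:5](CC)=[N+:6]([O-])[O-].C[CH:8]=[O:7]`

Right, bonds. C5-C8 forms, and it is the one new bond. C5-N6 drops to a single bond. C8-O7 drops to a single bond. No bond breaks outright: both of these keep a single bond between their atoms.

Here is the reaction with its atoms labelled: `CC[C:5](CC)=[N+:6]([O-])[O-].C[CH:8]=[O:7]>>CC[C:5](CC)([N+:6](=O)[O-])[C@@H:8](C)[O-:7]`.

As drawn, from left to right, this step is an addition of a nitronate to an aldehyde, the carbon-carbon step of the Henry reaction.

I read the left side. C5 carries two ethyl groups and is drawn double to N6. N6 has a plus charge and two oxygens, each with a minus charge. That makes one net minus on this partner. The other partner is neutral. C8 carries a methyl group and one hydrogen and is drawn double to O7.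

Now the right side. C5 has four neighbours: two ethyl groups, N6 and C8. N6 keeps its plus charge and both its oxygens, one drawn double and one with a minus charge. C8 is a stereocentre, with its methyl group, its hydrogen, O7 and C5 around it. O7 carries a minus charge on its single bond to C8. I count one net minus on this side too, so the charge balances.

Two things stay open for me: the height of the barrier and the place of the transition state. I commit to following the path from the left side to the right.

The path has a single stage. Energies come in here. What follows is electronic energy at B3LYP-D3(BJ)/ma-def2-SVP (with p functions on hydrogen) in a conductor-like polarizable continuum model of dimethyl sulfoxide wherever nothing else is named, with each barrier counted from the complex of the two partners; the geometries were optimised in that medium too. Bonds need a measure as well. The bond orders are of Wiberg's kind, in the IAO basis and the charges are IAO charges.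

I watch C5-C8 along the way. At 2% of the stretch of the path in which the bonds change the electronic energy at B3LYP-D3(BJ)/ma-def2-SVP (with p functions on hydrogen) in a conductor-like polarizable continuum model of dimethyl sulfoxide is 1.6 kcal/mol above the complex of the two partners, with C5-C8 at 2.74 Å (bond order 0.07).

Where on the stretch is C5-C8 half changed? C5-C8 is half changed at 73% of the stretch of the path in which the bonds change.

I look at C5-C8 again. At 75% of the stretch of the path in which the bonds change the electronic energy at B3LYP-D3(BJ)/ma-def2-SVP (with p functions on hydrogen) in a conductor-like polarizable continuum model of dimethyl sulfoxide is 8.1 kcal/mol above the complex of the two partners, with C5-C8 at 2.06 Å (bond order 0.40).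

Where does the transition state lie? The transition state comes at 87% of the stretch of the path in which the bonds change.

I read C5-C8 at that spot. At 87% of the stretch of the path in which the bonds change the electronic energy at B3LYP-D3(BJ)/ma-def2-SVP (with p functions on hydrogen) in a conductor-like polarizable continuum model of dimethyl sulfoxide is 8.8 kcal/mol above the complex of the two partners, with C5-C8 at 1.91 Å (bond order 0.55).

The step as a whole comes out with an 8.4 kcal/mol reaction energy in electronic energy between the minima at the two ends of the path at B3LYP-D3(BJ)/ma-def2-SVP (with p functions on hydrogen) in a conductor-like polarizable continuum model of dimethyl sulfoxide.

How high is the barrier? The calculation finds a barrier in electronic energy above the complex of the two partners at B3LYP-D3(BJ)/ma-def2-SVP (with p functions on hydrogen) in a conductor-like polarizable continuum model of dimethyl sulfoxide that comes to 8.8 kcal/mol. Right beside it stands a barrier in electronic energy above the complex of the two partners at ωB97M-V/def2-TZVP//B3LYP-D3(BJ)/ma-def2-SVP (with p functions on hydrogen) in a conductor-like polarizable continuum model of dimethyl sulfoxide that comes to 9.1 kcal/mol.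

How far has the bond change come at the transition state? Judged by how far the bond change has come at the transition state, 74% (under 40% early, over 60% late), the transition state is late; the per cent of the stretch says where it lies on the way, which is another measure.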